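`[H]/[N:3]=[C:7](\C)[CH2:9][C:1](C)(O)[OH:8]`

A methyl group and two hydroxyl groups sit on C1, and the methylene carbon C9 joins C1 to C7 in the reaction as drawn: `[H]/[N:3]=[C:7](\C)[CH2:9][C:1](C)(O)[OH:8]>>C[C:1](O)=[O:8].C[C:7]([NH2:3])=[CH2:9]`. C7 carries a second methyl group and a double bond to N3, and N3 bears one hydrogen of its own. Its class: steps of two public data sets, computed anew, in which bonds between the same elements form, break and change their order in the same pattern.

What kind of molecule is the reactant? Read as drawn, `[H]/[N:3]=[C:7](\C)[CH2:9][C:1](C)(O)[OH:8]` is an open chain of five carbons, with a geminal diol at C1 and an imine at C7. The two functional carbons stand one carbon apart, with C9 between them. O8 is one of the two hydroxyl oxygens on C1, and H8 is its hydrogen. No atom carries a formal charge, and no ring is drawn on either side of the arrow.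

Which bonds change? C1-C9 breaks, and one molecule becomes two. O8-H8 breaks and N3-H8 forms, which carries H8 from oxygen to nitrogen. C1-O8 rises to a double bond, C9-C7 rises to a double bond, and C7-N3 drops to a single bond.

Which atoms take part at the saddle point? There the reacting atoms N3, C7, C9, C1, O8 and H8 form a ring of six atoms. The other hydroxyl group on C1 and the two methyl groups stand on no changing bond.

What comes out? One product is acetic acid, `C[C:1](=[O:8])O`, in which C1 bears a new double bond to O8. The other is the enamine `[CH2:9]=[C:7](C)[NH2:3]`, in which C7 bears a new double bond to the methylene end C9, and N3 is an amino group that holds the former H8.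

Geometries from B3LYP-D3(BJ)/def2-SVP; on them electronic energies in the gas phase, barriers from the minimum at the reactant end of the path. At M06-2X/def2-TZVP this step's barrier is 27.1 kcal/mol, at ωB97M-V/def2-TZVP 27.1 kcal/mol: a move by 0.0 kcal/mol. Eight of ten of the 31 steps of its class computed alike show a move between -0.1 kcal/mol and +1.4 kcal/mol, with a median of +0.5 kcal/mol: this step lies inside that span. A small median move, +0.5 kcal/mol: what counts on a next step of this class computed alike is the allowance, 0.9 kcal/mol around the barrier at M06-2X/def2-TZVP with the median added: it held in eight of ten or more of these steps. For this step the sum is 27.6 kcal/mol and the barrier at ωB97M-V/def2-TZVP 27.1 kcal/mol: 0.5 kcal/mol apart, within the allowance; with nothing added the two barriers lie 0.0 kcal/mol apart; this step is itself among the 31 steps counted.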